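What sits on the atoms that react? The drawing answers that: `CS/[CH:5]=[CH:8]/[CH:6]=[CH2:2].Fc1cc(F)cc([CH:4]=[O:3])c1>>CS[C@H:5]1[CH:8]=[CH:6][CH2:2][O:3][C@@H:4]1c1cc(F)cc(F)c1`. C5, one end of the diene chain, carries the methylthio group, and C2 at the other end is a plain methylene. C4 is the aldehyde carbon, it bears the ring with two fluorine atoms, and O3 is its oxygen. Which bonds have to change? C5-C4 forms and C2-O3 forms, which closes a ring of six atoms. C4-O3 drops to a single bond, as do C5-C8 and C6-C2, and C8-C6 rises to a double bond.

As drawn, from left to right, this step is a hetero-Diels-Alder reaction of a diene with a heterodienophile.

What height might such a pairing reach? The forecaster reasoned that the methylthio group should make the diene electron rich, and that the fluorine atoms should make C4 more electrophilic. The forecaster judged that the missing Lewis acid would keep the barrier up in the gas phase, and that this donor-acceptor match would help somewhat. The forecaster reasoned that two pi bonds would give way to two sigma bonds; it thought that the strong carbonyl pi bond and the lost conjugation with the ring would hold the energy release back.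

A sceptic wants the terms settled first: unless something else is named, barriers are counted from the separated molecules and given in electronic energy, in the gas phase, at ωB97M-V/def2-TZVP//B3LYP-D3(BJ)/def2-SVP. The path computed for this step runs through the exo saddle point, though the endo one is lower in energy. How high, then, is the saddle point? The calculation arrives at a barrier of 25.0 kcal/mol in electronic energy above the separated molecules at ωB97M-V/def2-TZVP//B3LYP-D3(BJ)/def2-SVP in the gas phase. The blind forecast of 23.0 kcal/mol for the barrier in electronic energy above the separated molecules at ωB97M-V/def2-TZVP//B3LYP-D3(BJ)/def2-SVP in the gas phase proved 2.0 kcal/mol too low, which counts as a hit.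

Is that the barrier a chemist should quote? Zero-point energy is the first thing to ask about, and next comes a barrier of 26.9 kcal/mol in electronic energy with zero-point energy above the separated molecules at ωB97M-V/def2-TZVP//B3LYP-D3(BJ)/def2-SVP in the gas phase. The enthalpy of activation is the heat content of the saddle point minus that of the starting molecules, with vibrational and thermal energy counted in. The barrier, counted from the separated molecules, moves by 1.0 kcal/mol when enthalpy takes the place of electronic energy at B3LYP-D3(BJ)/def2-SVP in the gas phase: the two values count as about the same. What happens with free energy? The computed value is a barrier of 41.2 kcal/mol in free energy (harmonic, 1 atm) above the separated molecules at ωB97M-V/def2-TZVP//B3LYP-D3(BJ)/def2-SVP in the gas phase. Does the treatment of low modes matter? Here the calculation has a barrier of 41.9 kcal/mol in free energy (low modes after Grimme, 1 atm) above the separated molecules at ωB97M-V/def2-TZVP//B3LYP-D3(BJ)/def2-SVP in the gas phase. The standard state is the remaining choice, and it brings a barrier of 39.3 kcal/mol in free energy (harmonic, 1 M) above the separated molecules at ωB97M-V/def2-TZVP//B3LYP-D3(BJ)/def2-SVP in the gas phase. With both choices made, the figure is a barrier of 40.0 kcal/mol in free energy (low modes after Grimme, 1 M) above the separated molecules at ωB97M-V/def2-TZVP//B3LYP-D3(BJ)/def2-SVP in the gas phase.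

Must the count start from the separated molecules? The two partners can also meet in a complex, and that minimum yields a barrier of 28.9 kcal/mol in electronic energy above the complex of the two partners at ωB97M-V/def2-TZVP//B3LYP-D3(BJ)/def2-SVP in the gas phase. From the same minimum, the free-energy figure is a barrier of 32.9 kcal/mol in free energy (harmonic, 1 atm) above the complex of the two partners at ωB97M-V/def2-TZVP//B3LYP-D3(BJ)/def2-SVP in the gas phase.

Where does the step lead? The path ends with a -20.6 kcal/mol reaction energy in electronic energy between the minima at the two ends of the path at ωB97M-V/def2-TZVP//B3LYP-D3(BJ)/def2-SVP in the gas phase. It also carries a -14.9 kcal/mol reaction energy in electronic energy between the minima at the two ends of the path at B3LYP-D3(BJ)/def2-SVP in the gas phase. The two sides show a -23.5 kcal/mol reaction energy in electronic energy between the separate, relaxed molecules of the two sides at ωB97M-V/def2-TZVP//B3LYP-D3(BJ)/def2-SVP in the gas phase. The blind forecast of -18.0 kcal/mol for the reaction energy in electronic energy between the separate, relaxed molecules of the two sides at ωB97M-V/def2-TZVP//B3LYP-D3(BJ)/def2-SVP in the gas phase proved 5.5 kcal/mol too high.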